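Both paths begin with the same two molecules, `CC[C:3](C)=[N+:4]=[N-:1]` and `FC(F)(F)[C:8]#[CH:9]`. In the diazo molecule, C3 carries a methyl and an ethyl group and is joined to N4, which is joined in turn to the terminal N1; N4 has the formal positive charge and N1 the formal negative one. In the fluorinated alkyne, C8 carries the trifluoromethyl group and C9 carries the one hydrogen of the triple bond. Whichever way the molecules meet, C3 and N1 each take up one carbon of the triple bond, C3-N4 drops to a single bond, C8-C9 drops to a double bond, and the product has a ring of five atoms: C3, N4, N1 and the two alkyne carbons. In both drawn products C3 is a ring carbon that keeps its methyl and ethyl groups.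

The fork lies in which carbon goes where. On the substituted carbon at nitrogen path, C3-C9 forms and N1-C8 forms, as in `CC[C:3](C)=[N+:4]=[N-:1].FC(F)(F)[C:8]#[CH:9]>>CC[C@:3]1(C)[N:4]=[N:1][C:8](C(F)(F)F)=[CH:9]1`, and the trifluoromethyl group ends up on the ring carbon bonded to N1, in `CC[C@@:3]1(C)[CH:9]=[C:8](C(F)(F)F)[N:1]=[N:4]1`. On the substituted carbon at carbon path, C3-C8 forms and N1-C9 forms, as in `CC[C:3](C)=[N+:4]=[N-:1].FC(F)(F)[C:8]#[CH:9]>>CC[C@@:3]1(C)[N:4]=[N:1][CH:9]=[C:8]1C(F)(F)F`, and the same group ends up on the ring carbon bonded to C3, in `CC[C@@]1(C)N=NC=C1C(F)(F)F`.

Three questions stand open. How far have the two new bonds come at each transition state? How high is each barrier? And do the barriers separate the two paths at all?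

Take the substituted carbon at nitrogen path. Its optimised saddle point has 2.26 Å for C3-C9 and 2.41 Å for N1-C8 at the transition state of the substituted carbon at nitrogen path. How far these bonds have changed is a matter of bond order, and bond orders are Wiberg bond orders in the IAO basis, at B3LYP-D3(BJ)/def2-SVP. In the calculation, C3-C9 stands at 27% of its change in bond order at the transition state of the substituted carbon at nitrogen path, and N1-C8 stands at 18% of its change in bond order.

The substituted carbon at carbon path puts the same question to its own pair of bonds. Here too the reacting atoms form a ring of five atoms at the transition state, with 2.36 Å for C3-C8 and 2.29 Å for N1-C9 at the transition state of the substituted carbon at carbon path. C3-C8 stands at 24% of its change in bond order, and N1-C9 stands at 22% of its change in bond order.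

How high is each barrier? Unless something else is named, an energy here is an electronic energy at ωB97M-V/def2-TZVP on geometries from B3LYP-D3(BJ)/def2-SVP in the gas phase, and a barrier is counted from the separated molecules. Placed beside each other, the barrier in electronic energy above the separated molecules at ωB97M-V/def2-TZVP//B3LYP-D3(BJ)/def2-SVP in the gas phase on the substituted carbon at nitrogen path, 5.8 kcal/mol, and that on the substituted carbon at carbon path, 6.3 kcal/mol, are about the same.

How wide is the gap, and does it separate the paths? In the calculation, the barrier in electronic energy above the separated molecules at ωB97M-V/def2-TZVP//B3LYP-D3(BJ)/def2-SVP in the gas phase of the substituted carbon at carbon path and that of the substituted carbon at nitrogen path lie 0.5 kcal/mol apart, which counts as about the same. The substituted carbon at nitrogen path and the substituted carbon at carbon path lie too close to name a winner.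

What can be said of the two transition states beyond their heights? Where do they stand on the way from the separated molecules to the rings? On that position, the transition state is early in both paths.

And how evenly do the two new bonds advance on the substituted carbon at carbon path? For that pair of forming bonds, at the transition state of the substituted carbon at carbon path, C3-C8 and N1-C9 are about equally far along.

What of the finished rings themselves? For these two products, the reaction energy in electronic energy between the separate, relaxed molecules of the two sides at ωB97M-V/def2-TZVP//B3LYP-D3(BJ)/def2-SVP in the gas phase on the substituted carbon at nitrogen path, -65.2 kcal/mol, is higher than that on the substituted carbon at carbon path, -66.4 kcal/mol.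

One question remains: what barriers come out at the level used for the geometries themselves? Here the calculation comes to a 3.2 kcal/mol barrier in electronic energy above the separated molecules at B3LYP-D3(BJ)/def2-SVP in the gas phase on the substituted carbon at nitrogen path. Next to it stands a 2.2 kcal/mol barrier in electronic energy above the separated molecules at B3LYP-D3(BJ)/def2-SVP in the gas phase on the substituted carbon at carbon path.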